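I have this reaction in front of me: which bonds change, and how high does the path climb?

Good question, and the drawing itself answers the start of it, so let us read that now: `c1cncc([CH2:8][C:2][Cl:4])c1>>c1cncc(/[CH:8]=[CH:2]\[Cl:4])c1`. On the left, C2 is bonded to just two atoms, Cl4 and C8. C8 is the neighbouring carbon: it carries H8, a second hydrogen and the pyridine ring. The ring nitrogen is bonded to neither C8 nor C2. On the right, C2 carries Cl4 and the former H8, while C8 keeps the ring and the second hydrogen. H8 is bonded to C8 on the left and to C2 on the right. Comparing the two sides, H8-C8 breaks, H8-C2 forms, and C8-C2 rises to a double bond. Chlorine stays on C2 on both sides, and the ring stays on C8.

The step drawn here, read from left to right, is a 1,2-shift of hydrogen in a singlet carbene.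

That much anyone can read from the drawing. The rest comes from the calculation, so two conventions are needed. For the numbers that come, note that unless something else is named, an energy here is an electronic energy at B3LYP-D3(BJ)/def2-SVP in the gas phase, and a barrier is counted from the minimum at the reactant end of the path. Likewise, bond orders are Wiberg bond orders in the IAO basis.

Now keep your eye on H8, C8 and C2. Here H8-C2 and H8-C8 are the bonds to look at: 5% into the stretch of the path in which the bonds change, the electronic energy at B3LYP-D3(BJ)/def2-SVP in the gas phase stands at 3.2 kcal/mol above the minimum at the reactant end of the path; H8-C2 is 1.84 Å long (bond order 0.09), H8-C8 is 1.13 Å long (0.82).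

Where does the transition state lie? The transition state comes at 50% of the stretch of the path in which the bonds change.

How far have the bond changes come there? Judged by how far the bond changes have come at the transition state, 43% on average (under 40% early, over 60% late), the transition state is central; the per cent of the stretch says where it lies on the way, which is another measure.

How high does it stand? The climb to it comes out as a barrier in electronic energy above the minimum at the reactant end of the path at B3LYP-D3(BJ)/def2-SVP in the gas phase that comes to 10.5 kcal/mol. Beside that stands a barrier in electronic energy above the minimum at the reactant end of the path at ωB97M-V/def2-TZVP//B3LYP-D3(BJ)/def2-SVP in the gas phase that comes to 10.9 kcal/mol.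

Along the path the bonds change in one stage.

What do H8-C2 and H8-C8 look like further along the path? 93% into the stretch of the path in which the bonds change, the electronic energy at B3LYP-D3(BJ)/def2-SVP in the gas phase stands at 15.6 kcal/mol below the minimum at the reactant end of the path; H8-C2 is 1.14 Å long (bond order 0.87), H8-C8 is 1.70 Å long (0.07). At 93% of that stretch the path is not yet at its end: the energy there lies 48.3 kcal/mol above the minimum at the product end of the path. The step comes with a reaction energy in electronic energy between the minima at the two ends of the path at B3LYP-D3(BJ)/def2-SVP in the gas phase that comes to -63.9 kcal/mol.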